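In `CO[C:1]1=[CH:4][C:5](=O)[C@H:7]1c1ccco1`, C1 carries a methoxy group, C5 a carbonyl oxygen, and C7 one hydrogen plus a furan ring, joined through the carbon next to the furan oxygen. C4, between C1 and C5, carries one hydrogen. The other side of the arrow is `CO/[C:1]([CH:4]=[C:5]=O)=[CH:7]/c1ccco1`. As drawn, from left to right, this step is an electrocyclic ring opening of a cyclobutenone to a vinylketene. The reactant holds a four-membered ring. C7 is its one stereocentre, and C4-C1 is its double bond. The bond to watch is C5-C7, the ring bond between the carbonyl carbon and the carbon with the furan ring: it breaks, and it is the one bond drawn as breaking. C4-C1 drops to a single bond, while C1-C7 and C5-C4 each rise to a double bond. The product is an open chain: C5 is now the central carbon of a ketene, double-bonded to C4 and to its oxygen, and C7 is an alkene carbon, drawn with its furan ring trans to the methoxy group on C1 across the new double bond. Electronic energies in the gas phase, barriers from the minimum at the reactant end of the path; both levels on geometries from B3LYP-D3(BJ)/def2-SVP. 23.7 kcal/mol at B3LYP/def2-SVP, 22.6 kcal/mol at B3LYP-D3(BJ)/def2-SVP: this step's barrier moves by -1.1 kcal/mol between the two. Computed alike, 127 steps of its class show a median move of -0.6 kcal/mol; eight of ten moves range from -1.0 kcal/mol to -0.2 kcal/mol: this step lies under the lower end of that span. For a next step of this class computed alike, add the class's median to its barrier at B3LYP/def2-SVP and allow 0.4 kcal/mol either way for the barrier at B3LYP-D3(BJ)/def2-SVP: eight of ten or more of the counted steps lay inside. Before anything is added, this step's two barriers stand 1.1 kcal/mol apart; adding the median gives 23.1 kcal/mol and leaves 0.5 kcal/mol: outside the allowance. This step is one of the 127 steps counted.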